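The bonds to be made and broken in this step carry the atom labels of the reaction as drawn: `FC(F)(F)c1ccc([N:5]=[N+:6]=[N-:2])cc1.CO/[CH:1]=[CH:4]/C>>CO[C@@H:1]1[N:5](c2ccc(C(F)(F)F)cc2)[N:6]=[N:2][C@H:4]1C`. The step drawn here, read from left to right, is a 1,3-dipolar cycloaddition of an azide to an alkene.

The left side holds two separate molecules. The first is an aryl azide, whose chain of three nitrogens runs from N5, bonded to the benzene ring, through N6, with a formal positive charge, to the terminal N2, with a formal negative charge. A trifluoromethyl group stands on the benzene ring para to N5. The second is an enol ether: C1 bears a methoxy group, C4 bears a methyl group, and these two groups stand trans across the C1-C4 double bond. The right side holds one molecule, a triazoline, with a five-membered ring of three nitrogens and two carbons. Two bonds form. N5-C1 is a new bond, joining the nitrogen that bears the aryl group to the carbon that bears the methoxy group. N2-C4 is a new bond, joining the terminal nitrogen to the carbon that bears the methyl group. No bond breaks outright as drawn. C1-C4 drops to a single bond, and N5-N6 drops to a single bond. The formal charges on N6 and N2 are gone from the product. C1 and C4 are stereocentres in the product as drawn.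

The class is one in which two molecules become one; a single level serves throughout, B3LYP-D3(BJ)/def2-SVP in the gas phase, for geometries and harmonic frequencies too; each reaction energy is the difference between the separate, relaxed molecules of the two sides: what the product side has, less what the reactant side has; 298.15 K, every species an ideal gas at 1 atm. The correction of this step is +17.7 kcal/mol: its reaction energy is -30.7 kcal/mol in electronic energy and -13.0 kcal/mol in free energy. The entropy term alone comes to +14.8 kcal/mol: the product is one molecule where two moved and turned freely, and that motion is now vibration; the remaining +2.9 kcal/mol of the correction comes from zero-point energy and thermal enthalpy. Taking every class together, over 22,021 computed steps in which two molecules become one, none larger than 28 non-hydrogen atoms, the corrections have their median at +18.1 kcal/mol; +16.1 kcal/mol to +19.7 kcal/mol holds four in five; where no class is known, add 18.1 kcal/mol to the electronic reaction energy and keep a margin of 2.0 kcal/mol. That count is mostly of cycloadditions, though, and a whole class of any kind can lie outside its margin, often at about 15 kcal/mol. Within the class, over 636 counted steps, the correction has its median at +17.5 kcal/mol; +16.6 kcal/mol to +18.5 kcal/mol holds four of five; the step told here stands inside that range. For a further step of the class: add 17.5 kcal/mol to its electronic reaction energy to obtain the one in free energy; margin 1.0 kcal/mol, as far as that range reaches from the median; such a margin covers the correction alone and says nothing of how accurate either reaction energy is. On this step the coarser rule gives -12.6 kcal/mol against -13.0 kcal/mol computed: 0.4 kcal/mol apart, inside the coarser rule's margin of 2.0 kcal/mol. With the class's median instead, -30.7 kcal/mol plus 17.5 kcal/mol makes -13.2 kcal/mol, 0.2 kcal/mol away from the computed -13.0 kcal/mol, inside the class's margin of 1.0 kcal/mol; here the class's rule comes nearer.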